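Notes to self, one step. Start at the reactant end of the path, with the molecule as drawn: `COC(C[CH2:6][C:7](=O)[N:4]=[N+:9]=[N-:8])OC`. Reading from the left, there is a carbon with two methoxy groups on it, then an unlabelled methylene, then the labelled methylene C6, then the carbonyl carbon C7. C7 carries its oxygen, C6 and N4. From N4 the azide chain runs on to N9 and N8, with a formal plus charge drawn on N9 and a formal minus charge drawn on N8. The acetal end carries no label on its carbon, and none of its bonds stands among the bonds that change.

The whole step as drawn is `COC(C[CH2:6][C:7](=O)[N:4]=[N+:9]=[N-:8])OC>>COC(C[CH2:6][N:4]=[C:7]=O)OC.[N:9]#[N:8]`. As drawn, from left to right, this step is a Curtius rearrangement.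

Compare the two sides atom by atom. On the right, C6 is bound to N4, and C7 holds only N4 and its oxygen. The three-atom azide chain has come apart: N9 and N8 leave as dinitrogen, `[N:9]#[N:8]`, and the organic product is `COC(C[CH2:6][N:4]=[C:7]=O)OC`. One bond forms, C6-N4, and two break, C6-C7 and N4-N9. C7-N4 is drawn single on the left and double on the right, and N9-N8 is drawn double on the left and triple on the right. C6 changes partner, from C7 to N4, and takes the rest of the chain with it.

Open questions for the walk along the path. Where does the transition state lie? How high is the barrier? Do the bonds change together or one after the other, and where does N4-N9 stand relative to the two bonds at C6? What is the reaction energy?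

Two conventions to keep in mind. Energies are given in electronic energy at B3LYP-D3(BJ)/def2-SVP in the gas phase, unless something else is named, and a barrier is counted from the minimum at the reactant end of the path. The charges are IAO charges and the bond orders are of Wiberg's kind, in the IAO basis.

Near the start of the stretch, the things to look at are the gap between C6 and N4 and the two bonds that must break. At 3% of the stretch of the path in which the bonds change the electronic energy at B3LYP-D3(BJ)/def2-SVP in the gas phase is 16.2 kcal/mol above the minimum at the reactant end of the path, with C6-N4 at 2.38 Å (bond order 0.02), C6-C7 at 1.53 Å (0.95), N4-N9 at 1.43 Å (1.20).

Now the saddle point, and where it sits. The transition state lies at 25% of the stretch of the path in which the bonds change. Judged by how far the bond changes have come, the transition state is early. For its height, the calculation has a barrier in electronic energy above the minimum at the reactant end of the path at B3LYP-D3(BJ)/def2-SVP in the gas phase that comes to 35.8 kcal/mol. Beside it stands a barrier in electronic energy above the minimum at the reactant end of the path at ωB97M-V/def2-TZVP//B3LYP-D3(BJ)/def2-SVP in the gas phase that comes to 27.5 kcal/mol.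

Next, the sequence among the three bonds that form or break. Along the path the bonds change in one stage. Along the path N4-N9 changes before C6-N4, and along the path N4-N9 changes before C6-C7.

Now the product side of the stretch. What has become of the gap between C6 and N4, and what remains of C6-C7? At 98% of the stretch of the path in which the bonds change the electronic energy at B3LYP-D3(BJ)/def2-SVP in the gas phase is 25.8 kcal/mol below the minimum at the reactant end of the path, with C6-N4 at 1.51 Å (bond order 0.89), C6-C7 at 2.12 Å (0.06), N4-N9 at 2.76 Å (0.01).

The point at 98% of that stretch is not the path's end: its energy stands 19.5 kcal/mol above the minimum at the product end of the path. The step has a -45.3 kcal/mol reaction energy in electronic energy between the minima at the two ends of the path at B3LYP-D3(BJ)/def2-SVP in the gas phase. B3LYP-D3(BJ)/def2-SVP puts this step's reaction energy too high: on the same geometries ωB97M-V/def2-TZVP gives -53.0 kcal/mol.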